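On first seeing the two structures, the forecaster thought the pair poorly matched for a fast thermal reaction. The structures are these: `FC(F)(F)/[CH:1]=[CH:5]/[CH:7]=[CH2:3].Fc1cccc(C[CH:9]=[O:4])c1>>Fc1cccc(C[C@@H:9]2[CH2:3][CH:7]=[CH:5][C@@H:1](C(F)(F)F)[O:4]2)c1`. As drawn, from left to right, this step is a hetero-Diels-Alder reaction of a diene with a heterodienophile. Partner A is `[CH2:3]=[CH:7]/[CH:5]=[CH:1]/C(F)(F)F`, which bears C1, C3, C5 and C7, and partner B is `[O:4]=[CH:9]Cc1cccc(F)c1`, which bears O4 and C9. Partner A carries its trifluoromethyl group on C1, and C3 is the unsubstituted end of its diene. Partner B carries the aldehyde group, with C9 double-bonded to O4. Two bonds form, C3-C9 and C1-O4, and the drawn product holds a six-membered ring of O4, C1, C5, C7, C3 and C9. C7-C5 rises to a double bond, C3-C7 and C5-C1 drop to single bonds, and C9-O4 drops to a single bond.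

The forecaster reasoned that the trifluoromethyl group should drain electron density from partner A and leave it a weak nucleophile toward the carbonyl. The aldehyde of partner B should likewise be a weak dienophile. The forecaster expected the barrier to be raised further by the loss of freedom as two molecules come together. The forecaster reasoned that C3 should be the most nucleophilic diene carbon and that C9 should be the most electrophilic site. The C3-C9 distance at the transition state would then be short. The forecaster judged C1 deactivated by the trifluoromethyl group and the carbonyl oxygen a weak nucleophile toward it, so the C1-O4 distance should stay long. The forecaster concluded that the transition state should be central overall.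

Turning to the calculation, the path has a single stage. Energies are given in free energy (harmonic, 1 M) at ωB97M-V/def2-TZVP//B3LYP-D3(BJ)/def2-SVP in the gas phase and a barrier is counted from the separated molecules, unless something else is named. The frontier orbitals offer a starting point. The gap from the HOMO of partner A to the LUMO of partner B at B3LYP-D3(BJ)/def2-SVP, 5.9 eV, is larger than the gap from the HOMO of partner B to the LUMO of partner A at B3LYP-D3(BJ)/def2-SVP, 5.1 eV. The orbitals behind the second of these gaps are the HOMO of partner B at -6.9 eV at B3LYP-D3(BJ)/def2-SVP and the LUMO of partner A at -1.8 eV at B3LYP-D3(BJ)/def2-SVP.

Reaching the saddle point costs each partner energy. The electronic distortion energy of partner A at B3LYP-D3(BJ)/def2-SVP in the gas phase, 27.7 kcal/mol, is larger than that of partner B, 14.9 kcal/mol. Against that stands an electronic interaction energy of -23.8 kcal/mol between the two distorted partners at the transition state at B3LYP-D3(BJ)/def2-SVP in the gas phase. The same structures arrive at a barrier that comes to 18.9 kcal/mol in electronic energy above the separated molecules at B3LYP-D3(BJ)/def2-SVP in the gas phase.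

How high is the climb in free energy, and how does it vary with the method? One set of structures, the saddle point and the minima on both sides as optimised at B3LYP-D3(BJ)/def2-SVP, gives a barrier in free energy (harmonic, 1 M) above the separated molecules in the gas phase of 34.0 kcal/mol at B3LYP-D3(BJ)/def2-SVP, 33.2 kcal/mol at B3LYP-D3(BJ)/6-31G(d), 35.8 kcal/mol at M06-2X/6-31G(d), 42.7 kcal/mol at ωB97X-D/def2-TZVP and 40.8 kcal/mol at ωB97M-V/def2-TZVP. For the barrier, the blind forecast of 32.0 kcal/mol for the barrier in free energy (harmonic, 1 M) above the separated molecules at ωB97M-V/def2-TZVP//B3LYP-D3(BJ)/def2-SVP in the gas phase proved 8.8 kcal/mol too low. The step as a whole comes out with a reaction energy of -10.9 kcal/mol in free energy (harmonic, 1 M) between the separate, relaxed molecules of the two sides at ωB97M-V/def2-TZVP//B3LYP-D3(BJ)/def2-SVP in the gas phase.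

The geometry of the saddle point comes next. The optimised structure has a C3-C9 distance of 2.05 Å at the transition state; the forecast of 2.05 Å for C3-C9 proved exactly right, which counts as a hit. On the oxygen side, the same structure has a C1-O4 distance of 2.01 Å; the forecast of 2.35 Å for C1-O4 proved 0.34 Å too long. The product end of the path has a C3-C9 distance of 1.53 Å at the product end of the path and a C1-O4 distance of 1.40 Å.

Distances alone leave the electronic structure open. By bond order is meant the Wiberg bond order in the IAO basis, by charge the IAO charge, at B3LYP-D3(BJ)/def2-SVP. The bond order of C3-C9 at the transition state, 0.47, is larger than that of C1-O4, 0.36. Along the carbon chain of the former diene, the saddle point shows C7-C5 with a bond order of 1.42 at the transition state, C3-C7 with a bond order of 1.42 and C5-C1 with a bond order of 1.44. The carbonyl stands at C9-O4 with a bond order of 1.43. Between the partners, partner A has given up 0.17 e of charge at the transition state, and partner B has taken up 0.17 e of charge at the transition state.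

There remains the position of the saddle point along the path. C3-C9 has made 47% of its change in bond order at the transition state, and C1-O4 has made 37% of its change in bond order. On average the two forming bonds stand at 42% of their change in bond order; the blind forecast that the transition state would be central holds: the transition state is central.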